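The bonds that have to be made and broken can be read from the labels of `O[CH:6]1O[C:8](=[O:1])C[CH:9]1[OH:7]>>O[CH:6]1O[C:8]1(C[CH:9]=[O:7])[OH:1]`. In this step a carbon-carbon bond forms, a hydrogen-oxygen bond forms, a carbon-carbon bond breaks, a hydrogen-oxygen bond breaks, a carbon-oxygen single bond becomes a double bond and a carbon-oxygen double bond becomes a single bond; the steps of its class, steps that start from one molecule, taken from two public data sets and computed anew, all share this pattern of bonds between the same elements. Of a structure only the changing bonds, and which of them have an atom in common, decide on membership; 10 non-hydrogen atoms is the largest member's size. C8-C6 and O1-H7 have to be made, and C6-C9 and O7-H7 have to be broken. The starting molecule is a cyclic ester, a five-membered ring of C8, a methylene carbon, C9, C6 and one ring oxygen. C8 is the carbonyl carbon: it is double-bonded to O1 and single-bonded to the ring oxygen and the methylene carbon. C9 carries a hydrogen and the hydroxyl group O7-H7. C6 stands between C9 and the ring oxygen, and it carries a hydrogen and a second hydroxyl group. H7 is bonded to O7 on the left of the arrow and to O1 on the right. C9-O7 rises to a double bond, and C8-O1 drops to a single bond. At the saddle point the reacting atoms C8, C6, C9, O7, H7 and O1 form a ring of six atoms. The product is an epoxide: the new C8-C6 bond closes a three-membered ring with the oxygen between those two carbons. C8 now bears the hydroxyl group O1-H7 and the methylene carbon, whose other neighbour is C9, an aldehyde carbon double-bonded to O7. B3LYP-D3(BJ)/def2-SVP for energies, geometries and harmonic frequencies alike, an ideal gas at 298.15 K and 1 atm; in this class one molecule passes through the saddle point, and barriers count from the minimum at the reactant end of the path. To reach a free energy of activation the electronic barrier is corrected for zero-point energy, for thermal enthalpy and, through minus the temperature times its change, for entropy. This step's barrier is 81.9 kcal/mol in electronic energy and 77.0 kcal/mol in free energy: a correction of -4.9 kcal/mol. 162 steps of the class are counted: their median correction is -2.6 kcal/mol, and four of five run from -4.0 kcal/mol to -1.5 kcal/mol; this step's correction lies under that range. An estimate for a further step of the class: its electronic barrier with 2.6 kcal/mol taken off, give or take 1.4 kcal/mol; at least four counted steps in five bear that out. On this step the rule predicts 79.3 kcal/mol, the calculation finds 77.0 kcal/mol, 2.3 kcal/mol away, outside the margin.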